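`[Pd:1](<-[P:6](c1ccccc1)(c1ccccc1)c1ccccc1)([CH2:2][CH2:4]c1c(Cc2c(=O)ccn(Cc3ccccc3)c2C)c(ccc1)Cl)[Cl:5]`

The organic partner is a substituted ethyl group bound to Pd1 through its end carbon C2, and the neighbouring C4 carries H4 and an aryl ring. That ring bears a chlorine and, on the ring carbon between the chlorine and the point of attachment to C4, a methylene link to a pyridone whose nitrogen holds a benzyl group. The step reads `[Pd:1](<-[P:6](c1ccccc1)(c1ccccc1)c1ccccc1)([CH2:2][CH2:4]c1c(Cc2c(=O)ccn(Cc3ccccc3)c2C)c(ccc1)Cl)[Cl:5]>>[PdH:1]<-1(<-[CH:4](c2cccc(Cl)c2Cc2c(=O)ccn(c2C)Cc2ccccc2)=[CH2:2]1)([Cl:5])<-[P:6](c1ccccc1)(c1ccccc1)c1ccccc1`. The drawing shows a beta-hydride elimination at palladium. In the starting complex Pd1 carries triphenylphosphine and chloride. Geometries and energies were produced by a neural network potential, OrbMol v2. An arrow marks a ligand atom that lends electrons to the metal, and neighbouring carbons with arrows are held side-on as one unit. In the drawing Pd1-H4 forms while C4-H4 breaks; C4 joins Pd1 as part of the bound alkene. Though it is not drawn, at the start H4 and C4 are already held by Pd1, an agostic contact. At the start C2 stands across Pd1 from P6, at the end the former H4 from Cl5; rearranged forms were left out. This is one step of the cycle, from a complex treated as formed.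

The forecaster saw the drawing, the type of step and a note on the start, and no number. It took the start for an already held complex, with the carbon-hydrogen bond stretched by its contact with the metal and no ligand needing to leave first, and so looked for a small barrier, paid mainly for moving H4 onto Pd1 and turning C2 and C4 into the coordination plane. It reasoned that C2 and P6, strong donors facing each other, unsettled the start a little and weakened Pd1-C2 to useful effect, while H4 arrived opposite chloride, a comfortable place for a hydride on a neutral, fairly electron-poor metal. The aryl ring on C4 was credited with helping C4-H4 break by conjugating with the growing alkene, though its substituents were thought to twist it, limit that help and add a little strain as C4 came up to Pd1. The product, a hydride with a bound alkene, was placed level with the start or a little above it. From this the forecaster settled on a modest barrier and a somewhat late saddle point, with Pd1-H4 almost a full hydride bond and C4-H4 heavily stretched, little bonding left.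

The calculation comes next. OrbMol v2 imitates ωB97M-V/def2-TZVPD, and a small network trained at this level on similar steps corrected the electronic energies. Zero-point energy is not part of the electronic energies, while a hydrogen moves in this step. Gas-phase electronic energy is meant, counted from the starting form. The search located a saddle point 3.5 kcal/mol above the start. The barrier rests on one initial conformer. The guess for the barrier, 6.0 kcal/mol, proved 2.5 kcal/mol too high. End minus start is -0.6 kcal/mol, too little to call one the lower.

The moving hydrogen comes first among the geometries. In the reactant form C4-H4 is 1.20 Å, at the transition state 1.65 Å. The guess for C4-H4 at the transition state, 1.55 Å, ended up 0.10 Å too short. At the saddle point Pd1-H4 is 1.56 Å, in the product form 1.53 Å. On Pd1-H4 in the transition state the forecaster said 1.59 Å, which is 0.03 Å too long. At the saddle point the angle C4-H4-Pd1 is 90°, in the product form 71°. The carbons of the chain follow. Pd1-C4 goes from 2.29 Å in the reactant form to 2.27 Å at the saddle. Pd1-C2 passes from 2.01 Å in the reactant form to 2.13 Å in the transition structure and to 2.31 Å in the product form. C2-C4 runs from 1.49 Å in the reactant form to 1.40 Å at the saddle point and to 1.36 Å in the product form. The two remaining ligands complete the account. At the transition state Pd1-P6 comes to 2.31 Å; it is 2.39 Å in the reactant form and 2.24 Å in the product form. Pd1-Cl5 is 2.37 Å in the transition structure, against 2.33 Å in the reactant form and 2.41 Å in the product form.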